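`C[C@@H:4]([CH3:5])[Se@@:6](c1ccc(C(F)(F)F)cc1)=[O:3]`

In the reactant, the selenium atom Se6 carries three groups: the oxygen O3, a benzene ring with a trifluoromethyl group para to the selenium, and an isopropyl group bound through its methine carbon C4. Next to the selenium, C4 bears one hydrogen and two methyl groups. These two methyl groups are alike as drawn, and the labels mark one of them, C5, as the carbon that reacts; H5 is one of its three hydrogens. The reaction as drawn is `C[C@@H:4]([CH3:5])[Se@@:6](c1ccc(C(F)(F)F)cc1)=[O:3]>>C[CH:4]=[CH2:5].FC(F)(F)c1ccc([Se:6][OH:3])cc1`. The step drawn here, read from left to right, is a selenoxide syn elimination. H5 passes from C5 to O3: the H5-C5 bond breaks and the H5-O3 bond forms. The C4-Se6 bond also breaks, which separates the carbon skeleton from the selenium. C5-C4 rises to a double bond, and the carbon fragment leaves as propene, `[CH2:5]=[CH:4]C`, with C4 as its methine carbon and C5 as its methylene end. The selenium fragment is the selenenic acid `[OH:3][Se:6]c1ccc(C(F)(F)F)cc1`, in which Se6 is bonded to the ring carbon and to O3, and O3 carries the former H5. The selenium-oxygen bond is drawn double in the reactant and single in this product. Se6 is drawn as a stereocentre in the reactant, and the product has none at selenium. Every structure stays as optimised in the gas phase; a solvent model changes the energy alone; every barrier here is an electronic energy at B3LYP-D3(BJ)/def2-SVP; each barrier stands above the reactant at its lowest located minimum. This step's barrier is 17.1 kcal/mol in the gas phase and 18.3 kcal/mol in a conductor-like polarizable continuum model of toluene; that makes a shift of +1.2 kcal/mol. Looking at all 134 counted steps of this class, a median shift of +1.1 kcal/mol is found, and a span of +0.4 kcal/mol to +1.5 kcal/mol for eight of ten; this step, itself counted, lies within that span. For a further step that belongs to this class, the barrier in the gas phase plus 1.1 kcal/mol serves as the estimate of the one in the conductor-like model of toluene; the margin that goes with the estimate is 0.7 kcal/mol (so far does the span reach from its median); the margin is on the shift alone, not on how true the continuum model is; the margin of this class is larger than half of its median shift (0.7 kcal/mol against 1.1 kcal/mol): in eight of ten counted steps the barrier shifts the same way, by +0.4 kcal/mol at one end and +1.5 kcal/mol at the other. Worked through for this step, 17.1 kcal/mol plus 1.1 kcal/mol equals 18.2 kcal/mol; computed in the conductor-like model of toluene, the barrier is 18.3 kcal/mol, so that 0.1 kcal/mol lies between the two, inside the margin; with nothing added the gap would be 1.2 kcal/mol. With the geometries unchanged, a better level, ωB97M-V/def2-TZVP, gives this step a gas-phase barrier of 25.4 kcal/mol.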